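Which bonds change in the step `Cl[C:9]1=[CH:5]C[CH:1]=[CH:2]1.C1CC[C:6](=[S:7])CC1>>Cl[C:9]1=[CH:2][C@H:1]2C[C@@H:5]1[C:6]1(CCCCC1)[S:7]2`, and what does its transition state look like?

The chlorine atom sits on C9, a ring carbon bonded to both C5 and C2, and a methylene group links C5 to C1. C5 and C1 each carry one hydrogen. C6 carries two ring methylene groups and a double bond to S7. Partner A is `Cl[C:9]1=[CH:5]C[CH:1]=[CH:2]1`, which bears C1, C2, C5 and C9, and partner B is `[S:7]=[C:6]1CCCCC1`, which bears C6 and S7. The step drawn here, read from left to right, is a hetero-Diels-Alder reaction of a diene with a thiocarbonyl compound.

Two bonds form, C5-C6 and C1-S7. Each of C6-S7, C5-C9 and C2-C1 drops to a single bond, and C9-C2 rises to a double bond. This leaves several questions open. What does the path look like, how far has each bond come at the transition state, which partner gives electrons, and how high is the barrier?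

The calculation locates a saddle point with a single imaginary frequency of 316i cm-1, and the path runs in one stage. The forming bonds span 2.23 Å for C5-C6 and 2.58 Å for C1-S7 at the transition state. For comparison, the path closes with C5-C6 measuring 1.57 Å at the product end of the path and C1-S7 measuring 1.88 Å.

How far have these bonds come? By bond order is meant the Wiberg bond order in the IAO basis, by charge the IAO charge, at B3LYP-D3(BJ)/def2-SVP. The bond order of C5-C6 at the transition state, 0.36, is larger than that of C1-S7, 0.29, and the two forming bonds have made 34% of their change in bond order on average at the transition state. The ring bonds of partner A show a C9-C2 bond order of 1.32, a C5-C9 bond order of 1.42 and a C2-C1 bond order of 1.51. The bond between the reacting atoms of partner B shows a C6-S7 bond order of 1.45. Where does this point lie between reactant and product? This is an early transition state.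

Which partner gives electrons? The gap from the HOMO of partner A to the LUMO of partner B at B3LYP-D3(BJ)/def2-SVP, 4.4 eV, is smaller than the gap from the HOMO of partner B to the LUMO of partner A at B3LYP-D3(BJ)/def2-SVP, 4.8 eV, and partner A has given up 0.16 e of charge at the transition state. What do the reacting atoms of partner B carry? The sulfur end has S7 with a charge of -0.11 e at the reactant end of the path and S7 with a charge of -0.15 e at the transition state. The carbon end has C6 with a charge of -0.01 e at the reactant end of the path and C6 with a charge of -0.06 e at the transition state.

How high is the barrier, and where does the step end? The level is ωB97M-V/def2-TZVP//B3LYP-D3(BJ)/def2-SVP in the gas phase, the energies are given in electronic energy and a barrier is counted from the separated molecules, unless something else is named. The climb comes out as an 8.5 kcal/mol barrier at ωB97M-V/def2-TZVP//B3LYP-D3(BJ)/def2-SVP in the gas phase, in electronic energy, above the separated molecules. The step ends with a reaction energy of -30.4 kcal/mol at ωB97M-V/def2-TZVP//B3LYP-D3(BJ)/def2-SVP in the gas phase, in electronic energy, between the separate, relaxed molecules of the two sides.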